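Start where nothing has changed yet, and ask only what the drawings allow. One partner is `[CH:1]#[N+:8][O-:9]`, a chain of three heavy atoms: C1 carries a hydrogen and is drawn with a triple bond to N8, N8 bears the formal positive charge, and O9 bears the negative one. The other partner is `CC(C)OC(=O)[CH:3]=[CH2:4]`, in which C3 carries the isopropyl ester group and C4 is the methylene end of the double bond. The product is `CC(C)OC(=O)[C@H:3]1[CH:1]=[N:8][O:9][CH2:4]1`, a ring of five atoms.

What has to happen to get from one drawing to the other? C1-C3 forms and O9-C4 forms. C1-N8 drops to a double bond, and C3-C4 drops to a single bond. The ester group ends up on the ring carbon next to C1, and the methylene carbon ends up on oxygen. That much is bookkeeping. What the drawings leave open is a list of questions. Where on the path does the transition state lie? Do the bond changes come in one stage or in several? How high is the climb? And how does each new bond stand at the two ends of the stretch in which the bonds change?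

A sceptic needs conventions stated once. For the energies, the level is B3LYP-D3(BJ)/def2-SVP in the gas phase and the energies are given in electronic energy, unless something else is named; a barrier is counted from the complex of the two partners. For the bonds, the bond orders are of Wiberg's kind, in the IAO basis.

Now to the reactant end of the stretch. The things to look at there are the two gaps that must close, carbon to carbon and oxygen to carbon, and the energy already paid. The optimised path shows that at 4% of the stretch of the path in which the bonds change the electronic energy at B3LYP-D3(BJ)/def2-SVP in the gas phase is 8.0 kcal/mol above the complex of the two partners, with C1-C3 at 2.63 Å (bond order 0.05), O9-C4 at 2.54 Å (0.07).

The next thing to know is the position of the top. In the calculation, the transition state lies at 37% of the stretch of the path in which the bonds change. How is that position to be named? Judged by how far the bond changes have come, the transition state is early. At the saddle point the reacting atoms form a ring of five atoms, and the acrylate is s-trans there.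

Then the question of stages. As for the course of the bond changes, along the path the bonds change in one stage. For each new bond one can also ask where its own midpoint falls. For the carbon-carbon bond, C1-C3 reaches half of its change at 50% of the stretch of the path in which the bonds change. For the oxygen-carbon bond, O9-C4 reaches half of its change at 55% of that stretch.

How high is the top? The path's own level yields a 15.0 kcal/mol barrier in electronic energy above the complex of the two partners at B3LYP-D3(BJ)/def2-SVP in the gas phase. A single method is a model, and a second opinion on the same geometry is worth having: it comes out as a 17.0 kcal/mol barrier in electronic energy above the complex of the two partners at ωB97M-V/def2-TZVP//B3LYP-D3(BJ)/def2-SVP in the gas phase.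

What remains is the product end. The items to inspect are again the two new bonds of the ring and the energy relative to the starting complex. There, at 98% of the stretch of the path in which the bonds change the electronic energy at B3LYP-D3(BJ)/def2-SVP in the gas phase is 26.7 kcal/mol below the complex of the two partners, with C1-C3 at 1.55 Å (bond order 0.94), O9-C4 at 1.63 Å (0.85).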